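`Cl[C:5]1=[CH:9][CH:4]=[CH:8]C1.FC(F)(F)[CH:3]=[O:2]`

Six atoms make up the ring in which the bonds change at the saddle point: O2, C3, C8, C4, C9 and C5, and the arrangement found there is exo. Four of these atoms belong to `Cl[C:5]1=[CH:9][CH:4]=[CH:8]C1`, a five-membered carbocycle whose two double bonds, C5-C9 and C4-C8, are joined through C9-C4; the chlorine stands on C5, and a methylene group links C5 to C8. The other two atoms, C3 and O2, are the carbonyl group of `[O:2]=[CH:3]C(F)(F)F`, with the trifluoromethyl group on C3.

Read from the drawn structures, two bonds form. C8-C3 is a new bond between carbon atoms, and C5-O2 is a new bond that places the oxygen on the carbon that already bears chlorine. C8-C4 drops to a single bond and C9-C5 drops to a single bond, while C4-C9 rises to a double bond. C3-O2 drops to a single bond. The product `FC(F)(F)[C@@H:3]1[O:2][C@@:5]2(Cl)[CH:9]=[CH:4][C@@H:8]1C2` is bicyclic, with the methylene group as a bridge between C5 and C8.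

The stationary points of this step, the saddle point and the minima on both sides, were optimised at B3LYP-D3(BJ)/def2-SVP; every other level enters as a single point on those geometries. How high is the barrier at the geometry's own level? What does each of the other levels give for the same step, and how wide is the spread among them? Before any energy, the convention: the level is B3LYP-D3(BJ)/def2-SVP in the gas phase and the energies are given in electronic energy, unless something else is named; a barrier is counted from the separated molecules.

For the approach of the two molecules, the geometry's own level yields a barrier of 7.4 kcal/mol in electronic energy above the separated molecules at B3LYP-D3(BJ)/def2-SVP in the gas phase. The single points come next, taken level by level. One of them gives a barrier of 9.2 kcal/mol in electronic energy above the separated molecules at M06-2X/6-31G(d)//B3LYP-D3(BJ)/def2-SVP in the gas phase. A further one returns a barrier of 12.2 kcal/mol in electronic energy above the separated molecules at ωB97M-V/def2-TZVP//B3LYP-D3(BJ)/def2-SVP in the gas phase. The remaining two share a functional name and differ in basis set: the one has a barrier of 12.6 kcal/mol in electronic energy above the separated molecules at ωB97X-D/6-311+G(d,p)//B3LYP-D3(BJ)/def2-SVP in the gas phase, and the other has a barrier of 14.9 kcal/mol in electronic energy above the separated molecules at ωB97X-D/def2-TZVP//B3LYP-D3(BJ)/def2-SVP in the gas phase.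

The reaction energies are a separate matter. At the level of the optimisation the calculation finds a -18.2 kcal/mol reaction energy in electronic energy between the separate, relaxed molecules of the two sides at B3LYP-D3(BJ)/def2-SVP in the gas phase. In the same sequence of levels, the single points give a -25.8 kcal/mol reaction energy in electronic energy between the separate, relaxed molecules of the two sides at M06-2X/6-31G(d)//B3LYP-D3(BJ)/def2-SVP in the gas phase, then a -20.8 kcal/mol reaction energy in electronic energy between the separate, relaxed molecules of the two sides at ωB97M-V/def2-TZVP//B3LYP-D3(BJ)/def2-SVP in the gas phase. For the last pair the values are a -18.5 kcal/mol reaction energy in electronic energy between the separate, relaxed molecules of the two sides at ωB97X-D/6-311+G(d,p)//B3LYP-D3(BJ)/def2-SVP in the gas phase and a -16.4 kcal/mol reaction energy in electronic energy between the separate, relaxed molecules of the two sides at ωB97X-D/def2-TZVP//B3LYP-D3(BJ)/def2-SVP in the gas phase.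

What remains is each shift of the barrier against the geometry's own level, in the same sequence. In electronic energy in the gas phase, the change from B3LYP-D3(BJ)/def2-SVP to M06-2X/6-31G(d)//B3LYP-D3(BJ)/def2-SVP raises the barrier, counted from the separated molecules, by 1.8 kcal/mol. In electronic energy in the gas phase, the change from B3LYP-D3(BJ)/def2-SVP to ωB97M-V/def2-TZVP//B3LYP-D3(BJ)/def2-SVP raises the barrier, counted from the separated molecules, by 4.7 kcal/mol. In electronic energy in the gas phase, the change from B3LYP-D3(BJ)/def2-SVP to ωB97X-D/6-311+G(d,p)//B3LYP-D3(BJ)/def2-SVP raises the barrier, counted from the separated molecules, by 5.2 kcal/mol. In electronic energy in the gas phase, the change from B3LYP-D3(BJ)/def2-SVP to ωB97X-D/def2-TZVP//B3LYP-D3(BJ)/def2-SVP raises the barrier, counted from the separated molecules, by 7.5 kcal/mol.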